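Which bonds have to be made and broken in this step, `C1CC1[N+:9](=[CH2:1])[O-:2].CC/[CH:6]=[CH:5]/C=O>>CC[C@H:6]1[CH2:1][N:9](C2CC2)[O:2][C@@H:5]1C=O`?

The bonds to make are C1-C6 and O2-C5. The step drawn here, read from left to right, is a 1,3-dipolar cycloaddition of a nitrone to an alkene. In the nitrone, C1 is a methylene end joined to N9 by a double bond. N9 carries a formal positive charge and a cyclopropyl group, and O2, on the other side of N9, carries a formal negative charge. In the alkene, C6 and C5 are joined by a trans double bond, with an ethyl group on C6 and a formyl group on C5. C1 bonds to C6, and O2 bonds to C5. C1-N9 drops to a single bond, and C6-C5 drops to a single bond. The transition state is endo with respect to the formyl group, and s-cis at the carbonyl group on C5. New in the product is a five-membered ring of C1, C6, C5, O2 and N9, in which N9 and O2 are neutral and C6 and C5 are stereocentres.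

The two barriers are taken from the separated molecules; one level serves throughout, B3LYP-D3(BJ)/def2-SVP in the gas phase, for geometries and harmonic frequencies too; in this class two molecules meet at the saddle point. No vibration is ever at rest; what all of them keep at absolute zero is the zero-point energy, and its change enters the barrier. With zero-point energy the barrier of this step reads 7.8 kcal/mol, in electronic energy 6.3 kcal/mol: they differ by the correction, +1.5 kcal/mol. Among 319 steps of this class the correction runs from +1.2 kcal/mol to +1.9 kcal/mol in four cases of five, with +1.6 kcal/mol as its median; the step told here lies inside that range. A margin of 0.4 kcal/mol around the electronic barrier plus 1.6 kcal/mol took in at least four in five of these steps: keep it for a further step. Here: 6.3 kcal/mol plus 1.6 kcal/mol makes 7.9 kcal/mol, against 7.8 kcal/mol computed: 0.1 kcal/mol apart, inside the margin.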